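In the reaction as drawn, `[BH3-:4][NH3+:5].CC(C)(c1ccccn1)[CH:9]=[O:7]>>[BH2:4][NH2:5].CC(C)(c1ccccn1)[CH2:9][OH:7]`, the reacting atoms sit in two small groups on two separate molecules. Partner A is `[BH3-:4][NH3+:5]`, which bears H5, H4, B4 and N5, and partner B is `CC(C)([CH:9]=[O:7])c1ccccn1`, which bears O7 and C9. B4 and N5 are bonded to each other, B4 carries a formal negative charge and N5 a formal positive one, and H4 sits on B4 while H5 sits on N5. C9 and O7 make up the aldehyde group of the other molecule. C9 is attached to a quaternary carbon that bears two methyl groups and a pyridyl ring.

As drawn, from left to right, this step is a transfer of two hydrogens from an amine borane to a carbonyl group.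

H5-O7 and H4-C9 form, H5-N5 and B4-H4 break, and C9-O7 drops to a single bond. H4 passes from boron to carbon, and H5 passes from nitrogen to oxygen.

From the structures one would expect the contact between H4 and C9 to drive the step. Boron was expected to hold its hydrogens loosely because of its formal negative charge. C9 should attract H4 as the electrophilic end of the carbonyl group. The forecaster reasoned that H5 would stay tightly bound to the cationic N5, and that O7 would become strongly basic only once hydride had begun to arrive at C9. The forecaster concluded that H4-C9 would be the more advanced bond at the saddle point, with H5 still close to N5. The forecaster reasoned that the loss of freedom in a tight cyclic arrangement would push the barrier up, and that the strong pull toward the products would hold it in check.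

What, then, does the saddle point look like? The optimised structure has lengths of 1.40 Å for H5-O7 and 1.40 Å for H4-C9 and 1.13 Å for H5-N5 and 1.36 Å for B4-H4 at the transition state. The two bonds that break start from an H5-N5 distance of 1.03 Å at the reactant end of the path and a B4-H4 distance of 1.23 Å. The blind forecast of 1.42 Å for H4-C9 at the transition state came out 0.02 Å too long, which counts as a hit. Turning to the distance at nitrogen, the forecast of 1.10 Å for H5-N5 came out 0.03 Å too short, which counts as a hit.

Distances alone leave open how far each bond has come, and bond orders address that question. The charges are IAO charges and the bond orders are of Wiberg's kind, in the IAO basis, at B3LYP-D3(BJ)/def2-SVP. The two bonds to H4 show a bond order of 0.41 for H4-C9 at the transition state and a bond order of 0.53 for B4-H4. The two bonds to H5 show a bond order of 0.26 for H5-O7 and a bond order of 0.63 for H5-N5. H4-C9 has made 44% of its change in bond order, and H5-N5 has made 26% of its change in bond order. On the relative advance of these two bonds, the blind forecast that H4-C9 would be further along than H5-N5 at the transition state holds: at the transition state, H5-N5 is less advanced than H4-C9. Around H5, along the path H5-O7 and H5-N5 change together. Along the path the bonds change in one stage. The four forming and breaking bonds have made 36% of their change in bond order on average at the transition state, and this is an early transition state.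

Which partner gives up electrons on the way to this point? Partner A has given up 0.27 e of charge at the transition state, and partner B has taken up 0.27 e of charge at the transition state. For the frontier orbitals of the separate partners, the gap from the HOMO of partner B to the LUMO of partner A at B3LYP-D3(BJ)/def2-SVP, 7.1 eV, is larger than the gap from the HOMO of partner A to the LUMO of partner B at B3LYP-D3(BJ)/def2-SVP, 6.6 eV.

How high is the climb to this saddle point? What follows is free energy (low modes after Grimme, 1 M) at ωB97M-V/def2-TZVP on geometries from B3LYP-D3(BJ)/def2-SVP in the gas phase wherever nothing else is named, with each barrier counted from the complex of the two partners. With the saddle point and the minima on both sides kept as optimised at B3LYP-D3(BJ)/def2-SVP, the barrier in free energy (low modes after Grimme, 1 M) above the complex of the two partners in the gas phase comes to 8.1 kcal/mol at B3LYP-D3(BJ)/def2-SVP, 10.6 kcal/mol at B3LYP-D3(BJ)/6-31G(d), 8.6 kcal/mol at M06-2X/6-311+G(d,p), 8.8 kcal/mol at M06-2X/def2-TZVP and 11.5 kcal/mol at ωB97M-V/def2-TZVP. The blind forecast of 23.0 kcal/mol for the barrier in free energy (low modes after Grimme, 1 M) above the complex of the two partners at ωB97M-V/def2-TZVP//B3LYP-D3(BJ)/def2-SVP in the gas phase came out 11.5 kcal/mol too high.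

Where does the step end? The path closes with a reaction energy in free energy (low modes after Grimme, 1 M) between the minima at the two ends of the path at ωB97M-V/def2-TZVP//B3LYP-D3(BJ)/def2-SVP in the gas phase that comes to -20.0 kcal/mol.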